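As drawn, `O=c1o[cH:3][cH:1][c:4](-c2ccccc2)[cH:9]1.FC(F)(F)[C:8]#[CH:7]>>O=C1O[C@@H:3]2[CH:1]=[C:4](c3ccccc3)[C@H:9]1[C:8](C(F)(F)F)=[CH:7]2` has two molecules on the left and one on the right. In the ring of the left-hand molecule, C9 carries a hydrogen and stands between the carbonyl carbon of the ring ester group and C4, which bears a phenyl group; C3 also carries a hydrogen and stands between the ring oxygen and C1. In the second molecule, a terminal alkyne, C8 bears a trifluoromethyl group and C7 bears a hydrogen. The step drawn here, read from left to right, is a Diels-Alder reaction of a 2-pyrone with an alkyne. The ring of the left-hand molecule has six atoms, one of them oxygen. Drawn with localised bonds, this ring has double bonds at C9-C4 and C1-C3 and a single bond at C4-C1. Two bonds form, C9-C8 and C3-C7, each joining a ring carbon to an alkyne carbon. No connection between two atoms is lost in the step. C9-C4 and C1-C3 each drop to a single bond, C4-C1 rises to a double bond, and the triple bond C8-C7 is a double bond on the product side. The product is a single bicyclic lactone with C3 and C9 as its bridgeheads, each still bearing its hydrogen. Three bridges of two atoms link them: the carbonyl carbon with the ester oxygen, C1 with C4, and C7 with C8. The phenyl-bearing C4 and the trifluoromethyl-bearing C8 are both direct neighbours of C9. Both levels are run on one set of geometries, from B3LYP-D3(BJ)/def2-SVP; reaction energies are differences between the separate, relaxed molecules of the two sides; all energies are electronic energies in the gas phase. For this step the calculation gives a reaction energy of -37.0 kcal/mol at B3LYP/def2-SVP and of -45.3 kcal/mol at B3LYP-D3(BJ)/def2-SVP; the shift is -8.3 kcal/mol. Within the class, over 389 counted steps, the median shift is -9.0 kcal/mol, with eight of ten between -10.6 kcal/mol and -7.8 kcal/mol; this step is among those counted and lies inside that span. With a further step of this class in hand, take 9.0 kcal/mol off its reaction energy at B3LYP/def2-SVP to estimate the one at B3LYP-D3(BJ)/def2-SVP, allowing 1.6 kcal/mol (how far the span above reaches from its median); the margin is on the shift between the two levels alone, not on how accurate either level is. For this step the rule yields -37.0 kcal/mol less 9.0 kcal/mol, that is -46.0 kcal/mol, against -45.3 kcal/mol at B3LYP-D3(BJ)/def2-SVP; the difference, 0.7 kcal/mol, is inside the margin.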